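`C[c:6]1c(=O)o[cH:3][cH:1][cH:8]1.CS[C:5]#[CH:2]>>CS[C:5]1=[CH:2][C@@H:3]2OC(=O)[C@@:6]1(C)[CH:8]=[CH:1]2`

`C[c:6]1c(=O)o[cH:3][cH:1][cH:8]1.FC(F)(F)[C:5]#[CH:2]>>C[C@@:6]12C(=O)O[C@@H:3]([CH:1]=[CH:8]1)[CH:2]=[C:5]2C(F)(F)F`

Each of the two reactions drawn here, read from left to right, is a Diels-Alder reaction of a 2-pyrone with an alkyne.

One change separates the two: the methylthio member carries a methylthio group on C5 of its alkyne, and the trifluoromethyl member carries a trifluoromethyl group on that same atom. The other molecule in both is the same pyrone, a six-membered ring holding a ring oxygen and a lactone carbonyl. The carbonyl carbon is joined to C6, which bears a methyl group, and C8, C1 and C3 complete the path round to the ring oxygen. The alkyne is terminal: C2 has the hydrogen, C5 has the group. Two bonds form, C6-C5 and C3-C2, and no drawn bond breaks. C5-C2 drops to a double bond. C6-C8 and C1-C3 drop to single bonds, and C8-C1 rises to a double bond. Note for later: the changed group sits directly on a reacting atom, C5, which gains the bond to the methyl-bearing C6. Each product is a bridged bicyclic lactone with C6 and C3 as bridgeheads. Three two-atom bridges link them: the carbonyl carbon with the ring oxygen, C8 with C1, and C5 with C2.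

No structure is optimised anew for either level: the geometries are those of B3LYP-D3(BJ)/def2-SVP; the barriers are told in electronic energy, in the gas phase; a gap is called only where it is larger than 1.0 kcal/mol; the two barriers have one kind of zero: the separated molecules. At B3LYP-D3(BJ)/def2-SVP one finds a barrier of 15.2 kcal/mol for the methylthio member and of 15.8 kcal/mol for the trifluoromethyl member; the gap, 0.6 kcal/mol, is too close to call. For the methylthio member the barrier at B3LYP-D3(BJ)/def2-TZVP is 19.2 kcal/mol, for the trifluoromethyl member it is 20.3 kcal/mol: the methylthio member has the lower one, by 1.1 kcal/mol. The barriers move by +4.0 kcal/mol for the methylthio member and by +4.5 kcal/mol for the trifluoromethyl member between B3LYP-D3(BJ)/def2-SVP and B3LYP-D3(BJ)/def2-TZVP; with its sign, as the trifluoromethyl member's barrier less the methylthio member's, the gap reads +0.6 kcal/mol and then +1.1 kcal/mol: a move of 0.5 kcal/mol. Across 533 counted pairs of 315 reactions in this class, a single barrier moves by a median of 3.7 kcal/mol, the gap of a pair by a median of 0.5 kcal/mol, signs left aside; eight of ten gaps keep within 1.0 kcal/mol; where the gap is called at B3LYP-D3(BJ)/def2-SVP, in 344 pairs, the order holds at B3LYP-D3(BJ)/def2-TZVP in 296, turns in none and is too close to call in 48; this pair is among those counted. As for a further pair of this class, take the gap at B3LYP-D3(BJ)/def2-SVP as the estimate of the gap at B3LYP-D3(BJ)/def2-TZVP, usually to within 1.0 kcal/mol; the barriers themselves move at least twice as far: 3.7 kcal/mol in the median against 0.5 kcal/mol; what is counted is how the change of level carries through a pair, not the error of either level. Worked on this pair: a move of 0.5 kcal/mol, within the 1.0 kcal/mol that eight of ten keep; at B3LYP-D3(BJ)/def2-SVP the two are too close to call; at B3LYP-D3(BJ)/def2-TZVP the methylthio member has the lower barrier.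

How often such an estimate holds was counted on some computed cases of the class; for further cases it may hold less often.

With the geometries unchanged, a better level, ωB97M-V/def2-TZVP, gives barriers of 23.1 kcal/mol for the methylthio member and 20.9 kcal/mol for the trifluoromethyl member. By those values the trifluoromethyl member has the lower barrier, the reverse of the order found above.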